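The forecaster had the drawn structures, the bonds that change, the level, the medium and the question. No energy, no length and no charge from the calculation reached it. The reaction on the page is `CCC[NH2+:7][BH3-:4].[CH2:8]=[O:6]>>CCC[NH:7][BH2:4].[CH3:8][OH:6]`.

The step drawn here, read from left to right, is a transfer of two hydrogens from an amine borane to a carbonyl group.

Partner A is `[BH3-:4][NH2+:7]CCC`, which bears H7, B4, N7 and H4, and partner B is `[CH2:8]=[O:6]`, which bears O6 and C8.

Read the drawing the way you would read a reagent label. In partner A, boron B4 and nitrogen N7 are joined. B4 bears H4, and N7 bears H7 and the propyl chain. The formal charges are minus on boron and plus on nitrogen. Partner B is formaldehyde, with C8 doubly bonded to O6. On the right of the arrow, the former H4 is bonded to C8 and the former H7 is bonded to O6. Two bonds form, H7-O6 and H4-C8. Two bonds break, H7-N7 and B4-H4.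

The forecaster reasoned that the formal negative charge on boron would make H4 hydridic. It reasoned that the formal positive charge on nitrogen would make H7 acidic. To the forecaster the two partners were matched in polarity. The forecaster thought that hydride attack on C8 should be easy in so open and electrophilic a carbonyl. It expected a cost from the two bonds that must break and from the ring that must close. It expected some relief from a downhill reaction and from charges neutralising in the transition state. The forecaster judged the barrier from that balance. The forecaster pictured the hydride transfer running ahead of the proton transfer. It expected H7-N7 to be stretched only moderately. It expected H7-O6 to be still long. The forecaster concluded that the transition state would be central, roughly midway between complex and products.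

Now the height of the step. Barriers are counted from the complex of the two partners; unless something else is named they are given in electronic energy, in the gas phase, at ωB97M-V/def2-TZVP//B3LYP-D3(BJ)/def2-SVP. For this pair of partners the calculation gives a barrier in electronic energy above the complex of the two partners at ωB97M-V/def2-TZVP//B3LYP-D3(BJ)/def2-SVP in the gas phase that comes to 12.3 kcal/mol. The blind forecast of 22.0 kcal/mol for the barrier in electronic energy above the complex of the two partners at ωB97M-V/def2-TZVP//B3LYP-D3(BJ)/def2-SVP in the gas phase was 9.7 kcal/mol too high.

Across to the products, the step comes with a reaction energy in electronic energy between the minima at the two ends of the path at ωB97M-V/def2-TZVP//B3LYP-D3(BJ)/def2-SVP in the gas phase that comes to -20.8 kcal/mol. The path has a single stage.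

What does it cost to bend each partner into its shape at the saddle point? The electronic distortion energy of partner B at B3LYP-D3(BJ)/def2-SVP in the gas phase, 12.2 kcal/mol, is smaller than that of partner A, 18.5 kcal/mol. Once bent, the partners meet with an electronic interaction energy of -34.6 kcal/mol between the two distorted partners at the transition state at B3LYP-D3(BJ)/def2-SVP in the gas phase.

The frontier orbitals of the two partners deserve a look as well. Partner A has the HOMO of partner A at -7.3 eV at B3LYP-D3(BJ)/def2-SVP and the LUMO of partner A at 0.4 eV at B3LYP-D3(BJ)/def2-SVP. Partner B has the HOMO of partner B at -7.4 eV at B3LYP-D3(BJ)/def2-SVP and the LUMO of partner B at -1.3 eV at B3LYP-D3(BJ)/def2-SVP. Two pairings of these orbitals are open. The gap from the HOMO of partner A to the LUMO of partner B at B3LYP-D3(BJ)/def2-SVP, 6.0 eV, is smaller than the gap from the HOMO of partner B to the LUMO of partner A at B3LYP-D3(BJ)/def2-SVP, 7.8 eV.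

Now the atoms themselves, starting with the hydrogen that leaves nitrogen. At the nitrogen end the complex has H7-N7 at 1.03 Å at the reactant end of the path. The optimised saddle point has H7-N7 at 1.13 Å at the transition state. The forecast of 1.15 Å for H7-N7 was 0.02 Å too long, which counts as a hit.

The oxygen end of the same hydrogen comes next, and the saddle point has H7-O6 at 1.39 Å. The forecast of 1.50 Å for H7-O6 was 0.11 Å too long. The finished bond in the product has H7-O6 at 0.97 Å at the product end of the path.

The other hydrogen travels from boron to carbon. Its bond to boron shows B4-H4 at 1.23 Å at the reactant end of the path and B4-H4 at 1.38 Å at the transition state. Its bond to carbon shows H4-C8 at 1.38 Å and H4-C8 at 1.11 Å at the product end of the path.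

Lengths tell one part of the story, and electrons tell another. By bond order is meant the Wiberg bond order in the IAO basis, by charge the IAO charge, at B3LYP-D3(BJ)/def2-SVP. Among the bonds that form, the bond order of H4-C8 at the transition state, 0.44, is larger than that of H7-O6, 0.27. Among the bonds that break, the bond order of B4-H4 at the transition state, 0.51, is smaller than that of H7-N7, 0.62. The heavy atoms that stay bonded show a C8-O6 bond order of 1.40 at the transition state and a B4-N7 bond order of 0.91.

The charges can be read atom by atom. Boron carries -0.36 e on B4 at the reactant end of the path and -0.17 e on B4 at the transition state. Oxygen carries -0.36 e on O6 at the reactant end of the path and -0.54 e on O6 at the transition state. The travelling hydrogen H4 carries -0.05 e on H4 at the reactant end of the path and 0.04 e on H4 at the transition state.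

That leaves the question of where the saddle point lies along the path. H7-O6 has covered 26% of the way to its product bond order. H7-N7 has covered 26% of the way to its product bond order. H4-C8 has covered 46% of the way to its product bond order. B4-H4 has covered 48% of the way to its product bond order. The four forming and breaking bonds have made 36% of their change in bond order on average. The blind forecast that the transition state would be central does not hold: the transition state is early.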